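`O=[C:8]=[CH2:3].CC(C)(C(F)(F)F)[C:2]#[CH:6]`

Which bonds have to be made, and which lost, when C3 and C8 of one molecule meet C2 and C6 of the other in `O=[C:8]=[CH2:3].CC(C)(C(F)(F)F)[C:2]#[CH:6]>>CC(C)(C(F)(F)F)[C:2]1=[CH:6][C:8](=O)[CH2:3]1`?

As drawn, from left to right, this step is a [2+2] cycloaddition of a ketene with an alkyne to a cyclobutenone.

How many new bonds does the drawing need? Two: C3-C2 forms and C8-C6 forms. No pair of atoms bonded on the left stands apart on the right. C3-C8, a double bond in the ketene, drops to a single bond. C6-C2 is a triple bond in the alkyne and a double bond in the product.

What are the two molecules on the left? One is ketene itself, `[CH2:3]=[C:8]=O`, with C8 as its central carbon and C3 as its methylene end. The other is a terminal alkyne, `[CH:6]#[C:2]C(C)(C)C(F)(F)F`, with C6 as its terminal carbon and C2 as its internal one.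

What sits at the reacting atoms? C3 carries two hydrogens and C6 carries one. C2 carries the alkyne's one substituent, a quaternary carbon with two methyl groups and a trifluoromethyl group.

What stands on the right? One molecule, `CC(C)([C:2]1=[CH:6][C:8](=O)[CH2:3]1)C(F)(F)F`. Its ring has four members. C2 and C6 are the alkene carbons of that ring, C8 is its carbonyl carbon and C3 is its methylene carbon.

The class is one in which two molecules become one; geometries, harmonic frequencies and energies are all computed at B3LYP-D3(BJ)/def2-SVP in the gas phase; for both reaction energies the reactant side's energy is taken off the product side's: a difference between the separate, relaxed molecules of the two sides; free energies are for ideal gases at 298.15 K, each species at 1 atm.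

A correction of +17.0 kcal/mol leads from this step's reaction energy of -43.5 kcal/mol in electronic energy to -26.5 kcal/mol in free energy.

Two molecules end as one, so free motion has turned into vibration: the entropy term alone comes to +13.1 kcal/mol; the remaining +3.9 kcal/mol of the correction comes from zero-point energy and thermal enthalpy.

Across all classes, over 22,021 computed steps in which two molecules become one (none larger than 28 non-hydrogen atoms), the corrections centre on a median of +18.1 kcal/mol, with four in five between +16.1 kcal/mol and +19.7 kcal/mol; a step of an unknown class can go by this: add 18.1 kcal/mol to its electronic reaction energy, give or take 2.0 kcal/mol. The margin is too narrow for some kinds of joining, though, whose correction is only about 15 kcal/mol.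

In this one class 76 steps are counted: median correction +15.9 kcal/mol, four fifths of them between +15.0 kcal/mol and +17.3 kcal/mol; the step told here stands inside that range.

The reaction energy in free energy of a further step of this class is estimated by its electronic reaction energy plus 15.9 kcal/mol, the margin being 1.4 kcal/mol, as far as that range reaches from the median; such a margin covers the correction alone and says nothing of how accurate either reaction energy is.

For this step the coarser estimate is -25.4 kcal/mol, the computed value -26.5 kcal/mol: 1.1 kcal/mol away, inside the coarser rule's margin of 2.0 kcal/mol.

With the class known, -43.5 kcal/mol plus 15.9 kcal/mol comes to -27.6 kcal/mol, which leaves 1.1 kcal/mol to the computed -26.5 kcal/mol, inside the class's margin of 1.4 kcal/mol; of the two rules neither lands nearer.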